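`C[N+:5](C)([C@@H:7](c1ccccc1Cl)[CH:2]=[CH2:6])[O-:4]>>C[N:5](C)[O:4][CH2:6]/[CH:2]=[CH:7]\c1ccccc1Cl`

`COC(OC)[C@H:7]([CH:2]=[CH2:6])[N+:5](C)(C)[O-:4]>>COC(OC)/[CH:7]=[CH:2]\[CH2:6][O:4][N:5](C)C`

The two reactions drawn here belong to one class: read from left to right, each is a [2,3]-Meisenheimer rearrangement of an allylic amine oxide.

The single change between the two structures is the group on C7: the 2-chlorophenyl member carries there a benzene ring with chlorine on the carbon next to the point of attachment, and the dimethoxymethyl member carries a carbon bearing one hydrogen and two methoxy groups. Everything else is common to both reactants. N5 is a cationic nitrogen bonded to two methyl groups, the anionic oxygen O4 and C7. C7 also bears one hydrogen and a vinyl unit, in which C2 is joined to the terminal methylene carbon C6 by a double bond. In both reactions the bond C6-O4 forms and the bond C7-N5 breaks. C6-C2 drops to a single bond, and C2-C7 rises to a double bond. The changed group sits directly on a reacting atom, C7, one end of the bond that breaks. Each product is a neutral molecule: N5 keeps its two methyl groups and is bonded to O4, O4 is bonded to C6, and C6 is bonded to C2 of the double bond C2-C7, drawn cis, whose other end, C7, holds the 2-chlorophenyl or the dimethoxymethyl group.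

No structure is optimised anew for the other kind of energy: geometries and harmonic frequencies are those of B3LYP-D3(BJ)/def2-SVP; for either member a barrier is the height above the reactant at its lowest located minimum; the level B3LYP-D3(BJ)/def2-SVP and the gas phase apply to every barrier here; at 1.0 kcal/mol or less a gap counts as too close to call; a free energy here means 298.15 K and an ideal gas at 1 atm for every molecule.

In electronic energy the barrier is 10.2 kcal/mol for the 2-chlorophenyl member and 15.8 kcal/mol for the dimethoxymethyl member; the 2-chlorophenyl member's is the lower by 5.6 kcal/mol.

For the 2-chlorophenyl member the barrier in free energy is 10.4 kcal/mol, for the dimethoxymethyl member it is 14.7 kcal/mol; the 2-chlorophenyl member's is the lower by 4.3 kcal/mol.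

Between electronic energy and free energy the two barriers move by +0.2 kcal/mol (the 2-chlorophenyl member) and -1.1 kcal/mol (the dimethoxymethyl member); taken as the dimethoxymethyl member's barrier less the 2-chlorophenyl member's, the gap is +5.6 kcal/mol in electronic energy and +4.3 kcal/mol in free energy, a move of 1.3 kcal/mol.

Over 68 counted pairs, made of 48 reactions of this class, barriers move by 1.1 kcal/mol in the median, gaps by 0.6 kcal/mol, each taken without its sign; in eight of ten pairs the gap moves by 1.1 kcal/mol at most; among the 37 pairs with a called gap in electronic energy the order is the same in free energy for 30, the other way round for none and too close to call for 7; this pair is among those counted.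

With a further pair of the class in view, take the gap in electronic energy as the estimate of the gap in free energy, usually to within 1.1 kcal/mol; a single barrier moves further, though by less than twice as much: 1.1 kcal/mol in the median against 0.6 kcal/mol; these numbers leave aside how near the harmonic treatment comes to the truth.

Here the gap moves by 1.3 kcal/mol, which is beyond the allowance of 1.1 kcal/mol; the order of the two holds, with the 2-chlorophenyl member the lower in electronic energy as in free energy.

How often such an estimate holds was counted on some computed cases of the class; for further cases it may hold less often.

The electronic barriers are better taken from ωB97M-V/def2-TZVP, which on the same geometries gives 20.1 kcal/mol for the 2-chlorophenyl member and 26.9 kcal/mol for the dimethoxymethyl member.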